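Student: How high is the barrier of this step, and how much does the number depend on the level of theory?

Tutor: Begin with the ring of atoms in which the bonds change, and for that look at the step as drawn: `CS[C:1](=[S:7])[O:4][C@@:9]1(c2cccnc2)CC[CH2:8]1>>CS[C:1]([SH:7])=[O:4].c1cncc([C:9]2=[CH:8]CC2)c1`. At the saddle point the reacting atoms form a ring of six: H8, C8, C9, O4, C1 and S7. Now read the left-hand side. C8 carries H8 and is bonded to C9. C9 also carries the pyridine ring and O4. O4 is bonded to C1, and C1 is doubly bonded to S7. C8 and C9 belong to a ring of four carbons. On the right-hand side, H8-S7 forms, while H8-C8 and C9-O4 break. C8-C9 rises to a double bond, O4-C1 rises to a double bond, and C1-S7 drops to a single bond.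

The step drawn here, read from left to right, is a Chugaev elimination.

The saddle point and the minima on both sides were optimised at B3LYP-D3(BJ)/def2-SVP. Each other level is a single point on those structures. So three questions stand open. How high is the barrier at the level of the optimisation? What does each other level give for this step? And how far does each of those numbers lie from the first one?

Unless the sentence names something else, read every energy as electronic energy at B3LYP-D3(BJ)/def2-SVP in the gas phase and every barrier as measured from the reactant at its lowest located minimum. For this step the calculation finds a barrier of 24.0 kcal/mol in electronic energy above the reactant at its lowest located minimum at B3LYP-D3(BJ)/def2-SVP in the gas phase. Between the two sides of the step stands a reaction energy of 12.5 kcal/mol in electronic energy between the separate, relaxed molecules of the two sides at B3LYP-D3(BJ)/def2-SVP in the gas phase.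

Now to the second question. On the same geometries, the step has a barrier of 26.4 kcal/mol in electronic energy above the reactant at its lowest located minimum at B3LYP/6-31G(d)//B3LYP-D3(BJ)/def2-SVP in the gas phase. With B3LYP-D3(BJ)/def2-SVP as the reference, B3LYP/6-31G(d)//B3LYP-D3(BJ)/def2-SVP gives a barrier, counted from the reactant at its lowest located minimum, that is 2.4 kcal/mol higher, in electronic energy in the gas phase. For the two sides of the step, those geometries yield a reaction energy of 5.5 kcal/mol in electronic energy between the separate, relaxed molecules of the two sides at B3LYP/6-31G(d)//B3LYP-D3(BJ)/def2-SVP in the gas phase.

One more set of numbers remains. On the same saddle point and minima, the calculation arrives at a barrier of 30.4 kcal/mol in electronic energy above the reactant at its lowest located minimum at ωB97X-D/def2-TZVP//B3LYP-D3(BJ)/def2-SVP in the gas phase. With B3LYP-D3(BJ)/def2-SVP as the reference, ωB97X-D/def2-TZVP//B3LYP-D3(BJ)/def2-SVP gives a barrier, counted from the reactant at its lowest located minimum, that is 6.4 kcal/mol higher, in electronic energy in the gas phase. What remains is the energy between the two sides, and for that the computed value is a reaction energy of 8.9 kcal/mol in electronic energy between the separate, relaxed molecules of the two sides at ωB97X-D/def2-TZVP//B3LYP-D3(BJ)/def2-SVP in the gas phase.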